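`COC(=O)c1ccc([C:9]#[N+:8][CH-:1]/[CH:7]=[N:2]/C)cc1`

What bonds change in this step, and what does its barrier come to? Start with the groups at the reacting atoms. C9 carries a benzene ring, and that ring bears a methyl ester group para to C9. N2 carries a methyl group. C1 and C7 carry one hydrogen each, and N8 has only its two chain neighbours. Here is the reaction as drawn: `COC(=O)c1ccc([C:9]#[N+:8][CH-:1]/[CH:7]=[N:2]/C)cc1>>COC(=O)c1ccc(-[c:9]2[n:2](C)[cH:7][cH:1][n:8]2)cc1`. The step drawn here, read from left to right, is a ring closure of a C-imidoyl nitrile ylide to an imidazole.

The reactant is an open chain of five atoms, running C9, N8, C1, C7, N2. C9 and N8 share a triple bond, and N8 bears the formal positive charge. C1 bears the formal negative charge and has a single bond to C7. C7 and N2 share a double bond. The product is an imidazole, a five-membered ring with two nitrogens and no formal charges. One bond forms: C9-N2 closes the ring, joining the two ends of the chain. With the ring written in alternating bonds, C7-N2 drops to a single bond and C1-C7 rises to a double bond, while C9-N8 goes from triple to double. In the product C9 stands between the two nitrogens, with the benzene ring as its third neighbour, and N2 has three neighbours: C7, C9 and its methyl group.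

Every barrier here is an electronic energy at B3LYP-D3(BJ)/def2-SVP; every structure stays as optimised in the gas phase; a solvent model changes the energy alone; barriers are heights above the reactant at its lowest located minimum. This step's barrier stands at 1.4 kcal/mol in the gas phase and at 2.4 kcal/mol in a conductor-like polarizable continuum model of acetonitrile: the change of medium shifts the barrier by +1.0 kcal/mol. Among the steps counted for the class, 77 in all, the median of the shifts is +0.9 kcal/mol, and +0.5 kcal/mol to +1.3 kcal/mol is the span of eight in ten; this step is one of the counted; it lies within that span. If a further step of this class is in question, add 0.9 kcal/mol to the value in the gas phase, and the result estimates that step's barrier in the conductor-like model of acetonitrile; that estimate has a margin of 0.4 kcal/mol (so far does the span reach from its median); what the margin covers is the shift's spread among the counted steps, not a model's error. With this step's own numbers the rule reads 1.4 kcal/mol plus 0.9 kcal/mol, or 2.3 kcal/mol, while the conductor-like model of acetonitrile gives 2.4 kcal/mol, and that leaves 0.1 kcal/mol, inside the margin; with nothing added the gap would be 1.0 kcal/mol.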